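Let us begin with the ring of six reacting atoms at the saddle point, and write the step out on the board so that we can pick those atoms out: `Br[C:5]([CH:2]=[CH2:3])=[CH2:7].CC(=O)OC[CH:6]=[O:9]>>CC(=O)OC[C@H:6]1[CH2:3][CH:2]=[C:5](Br)[CH2:7][O:9]1`. Going round, the ring runs C6, C3, C2, C5, C7, O9. The step drawn here, read from left to right, is a hetero-Diels-Alder reaction of a diene with a heterodienophile.

Now we read the structures. C3 and C7 are the methylene ends of the diene, and the bromine sits on C5. C6 is the aldehyde carbon, O9 is its oxygen, and C6 carries the acetoxymethyl group. Two bonds form, C3-C6 and C7-O9. C6-O9 drops to a single bond. Along the diene, C3-C2 drops to a single bond, C5-C7 drops to a single bond, and C2-C5 rises to a double bond. The calculation finds an endo saddle point, with acetoxymethyl as the reference group. The saddle point and the minima on both sides are optimised at B3LYP-D3(BJ)/def2-SVP, and every other level here is a single point on those geometries.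

How high is the barrier at each level, and what is the reaction energy at each? How far does each level stand from the geometry's own?

Unless the sentence names something else, read every energy as electronic energy at B3LYP-D3(BJ)/def2-SVP in the gas phase and every barrier as measured from the separated molecules. We open the column of barriers with an 18.9 kcal/mol barrier at B3LYP-D3(BJ)/def2-SVP in the gas phase, in electronic energy, above the separated molecules. The next line carries a 17.0 kcal/mol barrier at PBE0-D3(BJ)/def2-SVP//B3LYP-D3(BJ)/def2-SVP in the gas phase, in electronic energy, above the separated molecules. Under it we write a 22.7 kcal/mol barrier at B3LYP-D3(BJ)/def2-TZVP//B3LYP-D3(BJ)/def2-SVP in the gas phase, in electronic energy, above the separated molecules. Then comes a 24.7 kcal/mol barrier at M06-2X/def2-TZVP//B3LYP-D3(BJ)/def2-SVP in the gas phase, in electronic energy, above the separated molecules. The column closes with a 25.5 kcal/mol barrier at ωB97X-D/def2-TZVP//B3LYP-D3(BJ)/def2-SVP in the gas phase, in electronic energy, above the separated molecules.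

Now the reaction energies, in the same order of levels. We start this column with a reaction energy of -29.3 kcal/mol at B3LYP-D3(BJ)/def2-SVP in the gas phase, in electronic energy, between the separate, relaxed molecules of the two sides. The next line carries a reaction energy of -37.9 kcal/mol at PBE0-D3(BJ)/def2-SVP//B3LYP-D3(BJ)/def2-SVP in the gas phase, in electronic energy, between the separate, relaxed molecules of the two sides. Under it we write a reaction energy of -23.1 kcal/mol at B3LYP-D3(BJ)/def2-TZVP//B3LYP-D3(BJ)/def2-SVP in the gas phase, in electronic energy, between the separate, relaxed molecules of the two sides. Then comes a reaction energy of -30.5 kcal/mol at M06-2X/def2-TZVP//B3LYP-D3(BJ)/def2-SVP in the gas phase, in electronic energy, between the separate, relaxed molecules of the two sides. This column closes with a reaction energy of -29.5 kcal/mol at ωB97X-D/def2-TZVP//B3LYP-D3(BJ)/def2-SVP in the gas phase, in electronic energy, between the separate, relaxed molecules of the two sides.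

Back to the barriers, and we take the shifts line by line. Set against B3LYP-D3(BJ)/def2-SVP, PBE0-D3(BJ)/def2-SVP//B3LYP-D3(BJ)/def2-SVP lowers the barrier, counted from the separated molecules, by 1.9 kcal/mol; both barriers are in electronic energy in the gas phase. On the next line, set against B3LYP-D3(BJ)/def2-SVP, B3LYP-D3(BJ)/def2-TZVP//B3LYP-D3(BJ)/def2-SVP raises the barrier, counted from the separated molecules, by 3.8 kcal/mol; both barriers are in electronic energy in the gas phase. Then, set against B3LYP-D3(BJ)/def2-SVP, M06-2X/def2-TZVP//B3LYP-D3(BJ)/def2-SVP raises the barrier, counted from the separated molecules, by 5.8 kcal/mol; both barriers are in electronic energy in the gas phase. And on the bottom line, set against B3LYP-D3(BJ)/def2-SVP, ωB97X-D/def2-TZVP//B3LYP-D3(BJ)/def2-SVP raises the barrier, counted from the separated molecules, by 6.6 kcal/mol; both barriers are in electronic energy in the gas phase.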